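`N#Cc1cccc([C@:4]2(C(F)(F)F)[CH2:6][C:1](=O)[O:8]2)c1`

Start at the ring carbon C4. It carries a trifluoromethyl group and a phenyl ring with a cyano group in the meta position, and it is bonded to the ring oxygen O8. Beside it sits C6, a plain methylene, and beside that sits C1, the lactone carbonyl carbon, which is also bonded to O8. The lactone ring as drawn has four atoms.

The step as drawn is `N#Cc1cccc([C@:4]2(C(F)(F)F)[CH2:6][C:1](=O)[O:8]2)c1>>N#Cc1cccc([C:4](C(F)(F)F)=[O:8])c1.O=[C:1]=[CH2:6]`. Two bonds break: C6-C4 and O8-C1. C4-O8 rises to a double bond in the ketone, and C6-C1 rises to a double bond in the ketene.

The step drawn here, read from left to right, is a [2+2] cycloreversion of a beta-lactone to a ketene and a carbonyl compound.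

From these structures, the forecaster reasoned that the trifluoromethyl group would destabilise positive charge building at C4 and raise the barrier relative to an alkyl-substituted lactone. The forecaster thought the meta-cyanophenyl group would offer little help. The forecaster pictured a transition state with poor charge stabilisation at C4. For the products, the forecaster judged the trifluoromethyl ketone to be a destabilised carbonyl and ketene to be a high-energy species. The forecaster concluded that the products should still lie below the reactant in electronic energy.

How high is the climb? What follows is electronic energy at ωB97M-V/def2-TZVP on geometries from B3LYP-D3(BJ)/def2-SVP in the gas phase wherever nothing else is named, with each barrier counted from the reactant at its lowest located minimum. The climb to the saddle point comes out in the calculation as a 57.6 kcal/mol barrier in electronic energy above the reactant at its lowest located minimum at ωB97M-V/def2-TZVP//B3LYP-D3(BJ)/def2-SVP in the gas phase. On the height of that climb, the blind forecast of 42.0 kcal/mol for the barrier in electronic energy above the reactant at its lowest located minimum at ωB97M-V/def2-TZVP//B3LYP-D3(BJ)/def2-SVP in the gas phase was 15.6 kcal/mol too low.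

Now keep the same structures and change only the method. The barrier in electronic energy above the reactant at its lowest located minimum in the gas phase, always with the saddle point and the minima on both sides as optimised at B3LYP-D3(BJ)/def2-SVP, comes to 53.2 kcal/mol at B3LYP-D3(BJ)/def2-SVP, 52.3 kcal/mol at B3LYP-D3(BJ)/6-31G(d), 57.4 kcal/mol at M06-2X/6-311+G(d,p), 59.4 kcal/mol at M06-2X/6-31G(d) and 57.6 kcal/mol at ωB97M-V/def2-TZVP.

Three comparisons with the geometry's own level come next. The first keeps the functional: in electronic energy in the gas phase, the change from B3LYP-D3(BJ)/def2-SVP to B3LYP-D3(BJ)/6-31G(d)//B3LYP-D3(BJ)/def2-SVP moves the barrier, counted from the reactant at its lowest located minimum, by 0.9 kcal/mol, which counts as about the same. The second brings in the other functional, and here in electronic energy in the gas phase, the change from B3LYP-D3(BJ)/def2-SVP to M06-2X/6-311+G(d,p)//B3LYP-D3(BJ)/def2-SVP raises the barrier, counted from the reactant at its lowest located minimum, by 4.2 kcal/mol. The third keeps that functional with its other basis set: in electronic energy in the gas phase, the change from B3LYP-D3(BJ)/def2-SVP to M06-2X/6-31G(d)//B3LYP-D3(BJ)/def2-SVP raises the barrier, counted from the reactant at its lowest located minimum, by 6.2 kcal/mol.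

That leaves the place where the step ends. The path closes with a reaction energy in electronic energy between the minima at the two ends of the path at ωB97M-V/def2-TZVP//B3LYP-D3(BJ)/def2-SVP in the gas phase that comes to 28.4 kcal/mol. Next comes a reaction energy in electronic energy between the minima at the two ends of the path at B3LYP-D3(BJ)/def2-SVP in the gas phase that comes to 25.4 kcal/mol. The last figure is a reaction energy in electronic energy between the separate, relaxed molecules of the two sides at ωB97M-V/def2-TZVP//B3LYP-D3(BJ)/def2-SVP in the gas phase that comes to 32.6 kcal/mol. The blind forecast of -5.0 kcal/mol for the reaction energy in electronic energy between the separate, relaxed molecules of the two sides at ωB97M-V/def2-TZVP//B3LYP-D3(BJ)/def2-SVP in the gas phase was 37.6 kcal/mol too low.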